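The bonds to be made and broken carry their atom labels in the reaction as drawn, `CN(c1ccccc1)c1oc2ccc(cc2c(c1[CH:9]=[O:8])=O)Cl.[CH:5]1=[C:6](CCOC1)[N:1]1CCC[C@H]1[C:7]([OH:3])=O>>c1(ccc2c(c(=O)c([C@@H:9]([OH:8])[C@H:5]3COCC/[C:6]3=[N+:1]3/[C@H]([C:7](=O)[O-:3])CCC3)c(o2)N(c2ccccc2)C)c1)Cl`. C9-C5 is a new bond joining the aldehyde carbon C9 of the substrate to the enamine carbon C5. O8-H3 is a new bond to the aldehyde oxygen, and H3-O3 breaks at the carboxylic acid group. C9-O8 becomes a single bond, C6-C5 falls to a single bond, and N1-C6 becomes double. In the product N1 carries a formal positive charge and O3 a formal negative charge. What happens here is an addition of a proline enamine to an aldehyde.

How high is the barrier of this step? How does that number change with the kind of energy, and from where is it counted: the isolated molecules, or the two partners once they have come together? To put a number on it, the measure is gas-phase electronic energy, from the isolated molecules, unless noted. The origin of both energies and geometries is OrbMol v2, a neural network potential. The step faces a 3.6 kcal/mol barrier, in electronic energy, above the separated molecules. One starting conformer underlies the barrier.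

Free energy is the next kind on hand. In the treatment of low modes after Grimme, the entropy of each vibration lies between that of a harmonic oscillator and that of a free rotor, the softer vibrations closer to the rotor, while zero-point energy and enthalpy stay harmonic. The barrier measured from the isolated molecules grows by 15.8 kcal/mol when free energy (low modes after Grimme, 1 atm and 298 K) is used instead of electronic energy. The step then has a 19.4 kcal/mol barrier, in free energy, above the separate molecules.

Now the other zero of the count. The electronic barrier is 15.5 kcal/mol higher from the complex of both partners than from the separate molecules. Written out, this step has a 19.1 kcal/mol barrier, in electronic energy, above the two partners' complex. The same saddle point carries a 19.6 kcal/mol barrier, in free energy, above the complex of both partners.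

And the product side? The step has a reaction energy of 0.6 kcal/mol, in electronic energy, from start to end of the path (counted from the reactants' complex, not from the separated molecules). The potential stands in for ωB97M-V with def2-TZVPD. The energy of the saddle point was lowered by three tenths of a kcal/mol, to agree with DFT on similar steps.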